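`CCC(=O)c1cccc[c:9]1[O:5]/[C:6](C)=[N:8]/C>>CCC(=O)c1cccc[c:9]1[N:8](C)[C:6](C)=[O:5]`

`C/[N:8]=[C:6](\C)[O:5][c:9]1ccccc1C(=O)C(F)(F)F>>C[N:8]([C:6](C)=[O:5])[c:9]1ccccc1C(=O)C(F)(F)F`

Taken from left to right as drawn, the one reaction is a Chapman rearrangement and so is the other.

The propanoyl member and the trifluoroacetyl member share one frame: a benzene ring with a ketone on one ring carbon and the reacting unit on the neighbouring ring carbon, C9. On the left-hand side of each reaction that unit is an aryl imidate: C9 carries O5, O5 is joined to C6, and C6 bears a methyl group and is double-bonded to N8, which bears a methyl group of its own. On the right-hand side of each reaction stands a tertiary aryl amide: C9 carries N8, N8 is joined to C6, and O5 is the carbonyl oxygen on C6. The right-hand side has a bond that the left-hand side lacks: C9-N8 forms. C9-O5 breaks. O5-C6 rises to a double bond, and C6-N8 drops to a single bond.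

The one group that changes from member to member is the acyl group of the ketone: a propanoyl group in the propanoyl member and a trifluoroacetyl group in the trifluoroacetyl member. On both sides of each reaction it sits on the ring carbon bonded to C9. That puts it further off from the atoms whose bonds change, with one ring carbon between the group and C9.

Neither the level nor the medium changes: each number is a reaction energy at B3LYP-D3(BJ)/def2-SVP in the gas phase; the same structures, optimised at B3LYP-D3(BJ)/def2-SVP, are used for both kinds of energy, and the harmonic frequencies come from that level; one definition serves both members: right-hand side less left-hand side, taken between the reactant and the product, each at its lowest located minimum; which member has the lower, that is the more negative, reaction energy is said only for differences above 1.0 kcal/mol; the conditions behind a free energy are an ideal gas at 1 atm for each molecule, and 298.15 K.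

In electronic energy, -19.5 kcal/mol is computed as the reaction energy of the propanoyl member, -18.1 kcal/mol as that of the trifluoroacetyl member; the propanoyl member's reaction energy is the lower of the two, by 1.4 kcal/mol.

Taken in free energy, the reaction energy is -18.3 kcal/mol in the propanoyl member's case and -16.1 kcal/mol in the trifluoroacetyl member's: the propanoyl member is lower in reaction energy by 2.2 kcal/mol.

The difference, the trifluoroacetyl member's reaction energy less the propanoyl member's, is itself a reaction energy: that of a formal exchange, the trifluoroacetyl member's reaction run forwards and the propanoyl member's run backwards.

On going from electronic energy to free energy the reaction energy of the propanoyl member shifts by +1.2 kcal/mol, the one of the trifluoroacetyl member by +2.0 kcal/mol; with its sign, the difference is +1.4 kcal/mol before and +2.2 kcal/mol after the change, 0.8 kcal/mol apart.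

For this class the count runs over 178 pairs, which draw on 132 reactions: 0.5 kcal/mol is the median size of a difference's change, 1.0 kcal/mol that of a reaction energy's shift; in eight pairs out of ten the change is 0.9 kcal/mol or less; 67 pairs can be ranked in electronic energy, and in free energy the ranking is unchanged in 55, reversed in none and lost, as too close, in 12; that count includes this pair.

Looking ahead to the next pair of this class, the difference in electronic energy is kept as the estimate in free energy, with 0.9 kcal/mol either way covering eight cases out of ten; the lower member stays the lower in 55 of 67 pairs that can be ranked; one reaction energy alone shifts by 1.0 kcal/mol in the median, at least double the 0.5 kcal/mol of a difference; the accuracy of the harmonic treatment is not what these counts test.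

In this pair the difference changes by 0.8 kcal/mol, within the rule's 0.9 kcal/mol; and the propanoyl member keeps the lower reaction energy from electronic energy to free energy.

How often such an estimate holds was counted on some computed cases of the class; for further cases it may hold less often.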